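`CS/[CH:5]=[CH:3]/[CH:7]=[CH2:6].C/[CH:1]=[CH:4]/C=O`

We change one thing and only one: the group on C5 of the diene. In one member that group is methylthio, in the other it is bromo, and everything else stays as it was. Here is the methylthio reaction with its atoms labelled: `CS/[CH:5]=[CH:3]/[CH:7]=[CH2:6].C/[CH:1]=[CH:4]/C=O>>CS[C@H:5]1[CH:3]=[CH:7][CH2:6][C@@H:1](C)[C@@H:4]1C=O`. The bromo member starts from the diene `Br/[CH:5]=[CH:3]/[CH:7]=[CH2:6]` and meets the identical dienophile, `C/[CH:1]=[CH:4]/C=O`.

Let us read the drawing. C6, the methylene end of the diene, bonds to C1, the carbon carrying the methyl group. C5 bonds to C4, the carbon carrying the formyl group. Two bonds form, C6-C1 and C5-C4, and the product has a six-membered ring. Around that ring, C7-C3 rises to a double bond, while C6-C7, C3-C5 and C1-C4 each drop to a single bond. The changed group sits directly on a reacting atom: C5 is one end of the new bond C5-C4.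

What, then, does swapping methylthio for bromo do to the barrier? How far has each new bond come at each transition state? How evenly do the two bonds change, and where does each step end? We leave these questions open on the board and take them one at a time.

Before we write any energy down, one convention: unless something else is named, barriers are counted from the separated molecules and given in electronic energy, in the gas phase, at ωB97M-V/def2-TZVP//B3LYP-D3(BJ)/def2-SVP. We start from the methylthio member and move across to the bromo member. In the calculation, going from the methylthio member to the bromo member raises the barrier in electronic energy above the separated molecules at ωB97M-V/def2-TZVP//B3LYP-D3(BJ)/def2-SVP in the gas phase by 1.7 kcal/mol, from 17.2 kcal/mol to 18.9 kcal/mol.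

Now we look at the two transition states. Both are exo, with a ring of six reacting atoms, and in both the formyl group is s-cis to the reacting double bond C1-C4. By bond order is meant the Wiberg bond order in the IAO basis, at B3LYP-D3(BJ)/def2-SVP. The group stands on C5. The bond to ask about now is C5-C4. How far has it come in each member? The optimised structures answer this directly: the share of its change in bond order that C5-C4 has made at the transition state of the methylthio member, 18%, is smaller than that at the transition state of the bromo member, 25%.

Then we turn to the other new bond, C6-C1, at the far end of the diene, and to the mean of the pair. Here the two members are about the same in the mean share of their change in bond order that the two forming bonds have made and the share of its change in bond order that C6-C1 has made, all at the transition state.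

Which of the two new bonds has come further inside each member? We take the members in turn: C6-C1 is further along than C5-C4 at the transition state of the methylthio member, and at the transition state of the bromo member, C5-C4 is less advanced than C6-C1.

How evenly do the two bonds change? The synchronicity at the transition state of the methylthio member, 0.52, is smaller than that at the transition state of the bromo member, 0.69.

Where on the path do these saddle points stand? The transition state is early in both members.

And where does each step end, once the ring is closed? The reaction energy in electronic energy between the separate, relaxed molecules of the two sides at ωB97M-V/def2-TZVP//B3LYP-D3(BJ)/def2-SVP in the gas phase for the bromo member, -42.2 kcal/mol, is lower than that for the methylthio member, -40.0 kcal/mol.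

We put one more pair of barriers on the board, from the method that gave us the geometries. The barrier in electronic energy above the separated molecules at B3LYP-D3(BJ)/def2-SVP in the gas phase for the methylthio member, 9.1 kcal/mol, is lower than that for the bromo member, 11.7 kcal/mol.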